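`C/[CH:5]=[CH:8]\N.N[CH:6]=O`

Two bonds have to form here, C5-H6 and C8-C6, and one has to break, C6-H6. The formyl hydrogen H6 of formamide, `N[CH:6]=O`, is bonded to C6 in the reactant and to C5 in the product, while C6 itself is joined to C8. The alkene bond C8-C5 drops to a single bond. Written out for the amino member, the step is `C/[CH:5]=[CH:8]\N.N[CH:6]=O>>C[CH2:5][CH:8](N)[C:6](N)=O`. At the transition state the four reacting atoms, C5, C8, C6 and H6, form a ring of four atoms.

The one thing that is changed is the group on C8. In the amino member the alkene partner is `C/[CH:5]=[CH:8]\N`, with an amino group on C8; in the hydroxy member it is `C/[CH:5]=[CH:8]\O`, with a hydroxy group in the same place. The varied group sits directly on an atom that receives a new bond, the carbon that is joined to C6. What does this swap do to the barrier? Which of the changing bonds takes notice of it at the saddle point? And where does each reaction come out in energy?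

A word on the conventions comes before any energy: barriers are counted from the separate reactants, each as the data set optimised it on its own; unless something else is named they are given in electronic energy, in the gas phase, at B3LYP-D3/TZVP. The energies are the RGD1 data set's own, at B3LYP-D3/TZVP; the set assigned each saddle point to its reaction with a trained classifier and reports no path followed from any of them at a DFT level; bond orders and charges are ours, at B3LYP-D3(BJ)/def2-SVP on the data set's geometries. On the barrier, the calculation finds that from the amino member to the hydroxy member the barrier in electronic energy at B3LYP-D3/TZVP in the gas phase (above the separate reactants, each as the data set optimised it on its own) goes down by 5.4 kcal/mol, from 74.3 kcal/mol to 68.9 kcal/mol.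

Now to the two saddle points, and to how bond change is counted in them: bond orders are Wiberg bond orders in the IAO basis, at B3LYP-D3(BJ)/def2-SVP on the data set's geometries. The group stands on C8. The bond to ask about next is C8-C6. The optimised structure of the amino member has a C8-C6 distance of 1.73 Å at the transition state of the amino member, and that of the hydroxy member has a C8-C6 distance of 1.70 Å at the transition state of the hydroxy member. How does this bond stand against the two bonds to H6 within each member? In the amino case, at the transition state of the amino member, C8-C6 is further along than C5-H6, and C8-C6 is further along than C6-H6 at the transition state of the amino member. In the hydroxy case, C8-C6 is further along than C5-H6 at the transition state of the hydroxy member, and C8-C6 is further along than C6-H6 at the transition state of the hydroxy member.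

The bonds to H6 lie one atom away from the varied group or on the other partner. For them, and for how evenly the bonds change, the two members are about the same in the C5-H6 distance, the C6-H6 distance, the mean share of their change in bond order that the three forming and breaking bonds have made and the synchronicity, all at the transition state. On where the saddle point lies between the two sides, the transition state is central in both members.

What remains is the product side, `CCC(N)C(N)=O` against `CCC(O)C(N)=O`, each a single molecule. As computed, the reaction energy in electronic energy at B3LYP-D3/TZVP in the gas phase (between the molecules of the two sides, each as the data set optimised it on its own) for the hydroxy member, -25.4 kcal/mol, is lower than that for the amino member, -23.5 kcal/mol.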